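`C[N:8](O)[C:4](=O)C[C:5](N)=[O:2]`

Which bonds among N8, C4, C5 and O2 have to be made, and which have to be broken? Start from the step as drawn: `C[N:8](O)[C:4](=O)C[C:5](N)=[O:2]>>C[N:8](O)[C@:5]1(N)C[C:4](=O)[O:2]1`. The bonds that change in this step: a carbon-nitrogen bond forms, a carbon-oxygen bond forms, a carbon-nitrogen bond breaks and a carbon-oxygen double bond becomes a single bond; the members of its class, steps that start from one molecule, drawn from two public data sets and recomputed here, share this pattern. Of a structure only the changing bonds, and which of them have an atom in common, decide on membership; 9 non-hydrogen atoms is the largest member's size.

Look at the reactant. You have one open chain in which a methylene carbon links two carbonyl carbons, C4 and C5. C4 carries its doubly bonded oxygen and N8, and N8 bears a methyl group and a hydroxy group. C5 carries an amino group and O2, its carbonyl oxygen. Which atom becomes the new partner of N8? It is C5: N8-C5 forms and N8-C4 breaks, in the same step. And what does O2 do? C4-O2 forms, and C5-O2 drops to a single bond. At the saddle point, the reacting atoms N8, C4, O2 and C5 form a ring of four atoms.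

What is new in the product? You now have a four-membered ring made of C5, O2, C4 and the methylene carbon. C5 bears N8 and the amino group as well, and C4 bears O2 and its carbonyl oxygen.

In this class one molecule passes through the saddle point; its barriers here are measured from the minimum at the reactant end of the path, at B3LYP-D3(BJ)/def2-SVP, gas phase, on that level's own geometries and harmonic frequencies. No vibration is ever at rest; what all of them keep at absolute zero is the zero-point energy, and its change enters the barrier. The electronic barrier of this step, 74.3 kcal/mol, becomes 72.5 kcal/mol with zero-point energy: the correction amounts to -1.8 kcal/mol. In the 104 steps counted for this class the median correction is -1.8 kcal/mol, four in five from -3.2 kcal/mol to -0.8 kcal/mol; this step's correction lies inside that range. With only the electronic barrier of a further step in hand: take off 1.8 kcal/mol, keep 1.4 kcal/mol as margin; at least four of five counted steps lay inside. Here: 74.3 kcal/mol less 1.8 kcal/mol leaves 72.5 kcal/mol, against 72.5 kcal/mol computed: 0.0 kcal/mol apart, inside the margin.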